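What could the forecaster see, and what not? It had the two drawn structures, the list of bonds that change, the level and the medium. It had no number of the calculation.

What do the structures show? The reactant is `C=C1[N-:5][N@H+:6]1[CH2:8]C`, the product `C=C1[N:5]([CH2:8]C)[NH:6]1`. Both hold a three-membered ring of one carbon and two nitrogens, and the ring carbon bears an exocyclic methylene group. In the reactant N5 is drawn with a negative formal charge, and N6 with a positive one, a hydrogen and the ethyl group through C8. In the product both nitrogens are drawn neutral and the ethyl group sits on N5. Between the two pictures C8-N5 forms and C8-N6 breaks. N5, N6 and C8 make up a ring of three reacting atoms at the saddle point.

How high did the forecaster think the barrier would be? The forecaster reasoned that erasing the separated charges should place the product well below the reactant. It thought that an alkyl shift between neighbouring atoms would be electronically awkward, so that the barrier should be more than trivial. The forecaster argued that a charge-separated reactant would be high in energy in the gas phase. It reasoned further that N5 would already be held close to C8, and that the methylene group could spread charge at the saddle point. The forecaster concluded that these three points should pull the barrier down.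

What geometry did it picture? The forecaster held that a strongly downhill step should have an early transition state. It expected the breaking bond to be only somewhat stretched and the forming bond to be still long, with C8 expected to bridge the two nitrogens unsymmetrically.

What geometry does the calculation give? The saddle point shows lengths of 2.11 Å for C8-N5 and 2.05 Å for C8-N6 at the transition state. For what follows, the charges are IAO charges and the bond orders are of Wiberg's kind, in the IAO basis, at B3LYP-D3(BJ)/def2-SVP on the data set's geometries. The calculation gives a C8-N5 bond order of 0.32 at the transition state and a C8-N6 bond order of 0.37. On how far each has come: C8-N5 has made 30% of its change in bond order, and C8-N6 has made 62% of its change in bond order. For the pair, the two forming and breaking bonds have made 46% of their change in bond order on average.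

What about the energies? For these, the level is B3LYP-D3/TZVP in the gas phase and the energies are given in electronic energy, unless something else is named; a barrier is counted from the reactant as the data set optimised it on its own. The energies are the RGD1 data set's own, at B3LYP-D3/TZVP; the set assigned the saddle point to this reaction with a trained classifier and reports no path followed from it at a DFT level; bond orders and charges are ours, at B3LYP-D3(BJ)/def2-SVP on the data set's geometries. The calculation gives a barrier of 58.2 kcal/mol in electronic energy at B3LYP-D3/TZVP in the gas phase (above the reactant as the data set optimised it on its own). Between the two sides it gives a reaction energy of -13.2 kcal/mol in electronic energy at B3LYP-D3/TZVP in the gas phase (between the molecules of the two sides, each as the data set optimised it on its own). For the way back it gives a reverse barrier of 71.4 kcal/mol in electronic energy at B3LYP-D3/TZVP in the gas phase (above the product as the data set optimised it on its own).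

What became of each guess? On the height: the blind forecast of 21.0 kcal/mol for the barrier in electronic energy at B3LYP-D3/TZVP in the gas phase (above the reactant as the data set optimised it on its own) came out 37.2 kcal/mol too low. On the forming bond: the blind forecast of 2.05 Å for C8-N5 at the transition state came out 0.06 Å too short, which counts as a hit. On the breaking bond: the forecast of 1.85 Å for C8-N6 came out 0.20 Å too short. On the position of the saddle point: the blind forecast that the transition state would be early does not hold: the saddle point is central.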